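Notes to self on the cycloaddition `C=C[C:1]([CH:6]=[CH2:5])=[O:4].C1C[CH:9]=[CH:3]O1>>C=C[C:1]1=[CH:6][CH2:5][C@H:3]2OCC[C@H:9]2[O:4]1`. The forecaster saw the drawn structures, the list of bonds that change, the level and the medium. It saw no number of the calculation. For naming: partner A is `C=C[C:1](=[O:4])[CH:6]=[CH2:5]`, which bears C1, O4, C5 and C6, and partner B is `[CH:9]1=[CH:3]OCC1`, which bears C3 and C9.

What the drawings show. C5-C3 forms and O4-C9 forms, and a new six-membered ring with one oxygen results, joined to the five-membered ring that partner B brings along. C6-C1 rises to a double bond. C5-C6 drops to a single bond, C1-O4 drops to a single bond, and C3-C9 drops to a single bond. C3 is the carbon next to the ring oxygen of partner B, and C9 is the carbon one position further away from it. The second vinyl group on C1 stays as drawn.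

Now the forecast. The forecaster reasoned that the carbonyl group should make the four-atom unit of partner A poor in electrons and that the ring oxygen should make the double bond of partner B rich in electrons. The forecaster judged C9 to be the nucleophilic end and C5 the electrophilic end, so it expected the natural pairing to join these two. The pairing asked about joins C5 to C3, and the forecaster thought this mismatch would take away charge transfer between the partners. It expected the two new bonds to develop evenly for that reason, and it expected a barrier raised above that of the other orientation. The forecaster guessed a carbon-carbon distance somewhat longer than the carbon-oxygen distance at the saddle point. It expected a transition state in the middle of the path.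

Geometry comes before energy. The six reacting atoms close a ring at the saddle point, in the exo shape, and the optimised structure has a C5-C3 distance of 2.10 Å at the transition state. On this carbon-carbon contact, the forecast of 2.15 Å for C5-C3 was 0.05 Å too long, which counts as a hit. The other new contact shows an O4-C9 distance of 2.09 Å. The forecast of 2.05 Å for O4-C9 was 0.04 Å too short, which counts as a hit.

For the energy I need the convention: the level is ωB97M-V/def2-TZVP//B3LYP-D3(BJ)/def2-SVP in the gas phase and the energies are given in electronic energy, unless something else is named; a barrier is counted from the complex of the two partners. The climb comes out as a barrier in electronic energy above the complex of the two partners at ωB97M-V/def2-TZVP//B3LYP-D3(BJ)/def2-SVP in the gas phase that comes to 29.6 kcal/mol. Set against that number, the blind forecast of 24.0 kcal/mol for the barrier in electronic energy above the complex of the two partners at ωB97M-V/def2-TZVP//B3LYP-D3(BJ)/def2-SVP in the gas phase was 5.6 kcal/mol too low.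

Where on the path does the saddle point sit? A word on definitions: the bond orders are of Wiberg's kind, in the IAO basis and the charges are IAO charges, at B3LYP-D3(BJ)/def2-SVP. For the carbon-carbon bond, C5-C3 has covered 43% of the way to its product bond order at the transition state. For the carbon-oxygen bond, O4-C9 has covered 35% of the way to its product bond order, and on average the two forming bonds stand at 39% of their change in bond order. As to position, the blind forecast that the transition state would be central does not hold: the transition state is early.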